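How high is the barrier for this step? I turn to the drawing.

`[Pd+:1](<-[P:2](C1CCCCC1)(C1CCCCC1)C1CCCCC1)([c:5]1nc(c(C[S@](C)(=NC#N)=O)s1)C(F)(F)F)<-[OH:4][B-:3]1([c:6]2ccc(F)cc2)OCCO1>>[Pd:1]([c:5]1sc(c(n1)C(F)(F)F)C[S@](C)(=NC#N)=O)(<-[P:2](C1CCCCC1)(C1CCCCC1)C1CCCCC1)(<-[OH:4][B:3]1OCCO1)[c:6]1ccc(F)cc1`

The drawing shows a transmetalation from a bound boronate. The phosphine is tricyclohexylphosphine, bound through P2. OrbMol v2 (a neural network potential) gave both geometries and energies. I read the rest of Pd1. It holds a thiazole ring through C5 and the hydroxyl oxygen O4. The thiazole carries a trifluoromethyl group and a side chain containing sulfur. On B3 I find O4, a glycol ring and the fluorophenyl ring through C6. The drawing leaves it out, but C6 bridges B3 and Pd1 from the start. C6 leaves B3 for Pd1.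

The forecaster saw only the drawing and began from a cationic palladium holding an electron-rich phosphine and an electron-poor thiazolyl, with the anionic boronate tethered through O4. Because C6 already leaned on the vacant site, little reorganisation seemed necessary, and the forecaster settled on a modest barrier despite the strained four-membered ring. Most of the cost, the forecaster reasoned, lay in stretching C6-B3 while palladium moved from the pi face of the ipso carbon to a true sigma bond. The fluorine was thought to weaken C6 a little as a nucleophile, but the opposite charges on boron and palladium seemed to outweigh it. The saddle point was placed early to central, with palladium and C6 already near bonding. The end was judged clearly downhill, as a strong palladium-aryl bond formed and the charge separation vanished, even though O4 became a weak donor.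

Only this step of the coupling was computed, starting from the bound boronate. I take the height first. The measure is gas-phase electronic energy, from the starting form. The step costs a 10.6 kcal/mol barrier. The path was followed from a single starting conformer. The guess for the barrier, 9.0 kcal/mol, was 1.6 kcal/mol too low. The end lies 2.2 kcal/mol below the start, which leaves 12.8 kcal/mol for the reverse step. For end minus start the guess stood at -16.0 kcal/mol, 13.8 kcal/mol too low. The potential imitates ωB97M-V with def2-TZVPD.

Now the geometry. Pd1-C6 is 2.34 Å in the first minimum, 2.15 Å at the saddle and 2.04 Å in the second minimum. For the forming bond at the saddle point the guess stood at 2.20 Å, 0.05 Å too long. In the first minimum C6-B3 is 1.64 Å, at the transition state 2.01 Å. For the breaking bond at the transition state the guess was 1.90 Å, 0.11 Å too short. B3-O4 goes from 1.57 Å through 1.46 Å at the saddle point to 1.39 Å. The angle Pd1-C6-B3 is 84° in the first minimum and 75° in the transition structure. Around Pd1, C6 faces P2 and O4 faces C5 in the transition state. The angle P2-Pd1-C6 is 177° at the saddle point and 173° in the second minimum. In the first minimum Pd1-P2 is 2.27 Å, at the transition state 2.32 Å, in the second minimum 2.39 Å. At the saddle point Pd1-C5 comes to 1.96 Å; it is 1.96 Å in the first minimum and 1.95 Å in the second minimum.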